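In `FC(F)/[N:7]=[CH:8]/[CH:2]=[N+:1]=[N-:6]>>FC(F)[n:7]1[n:6][n:1][cH:2][cH:8]1`, a difluoromethyl group sits on the imine nitrogen N7, and the neighbouring C8 and C2 each carry one hydrogen. The step drawn here, read from left to right, is a ring closure of an alpha-diazoimine to a 1,2,3-triazole.

What does the reactant look like? It is an open chain: N7 is double-bonded to C8, C8 is single-bonded to C2, C2 is double-bonded to N1, and N1 is double-bonded to the terminal N6. N1 bears a formal positive charge and N6 a formal negative charge.

Which bonds change? The new bond N7-N6 forms between the imine nitrogen and the diazo terminus. N7-C8 and C2-N1 drop to single bonds, and C8-C2 rises to a double bond.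

What is new in the product? It has a five-membered ring and no formal charges, and N7 now bears N6, C8 and the difluoromethyl group.

Barriers from the reactant at its lowest located minimum, in electronic energy, in the gas phase, on geometries optimised at B3LYP-D3(BJ)/def2-SVP. The barrier of this step: 14.2 kcal/mol at M06-2X/def2-TZVP; 11.2 kcal/mol at ωB97M-V/def2-TZVP; the move, -3.0 kcal/mol. The class's own record, 80 steps computed alike: a median move of -2.4 kcal/mol, eight of ten from -3.0 kcal/mol to -1.9 kcal/mol: this step lies at the lower edge of that span. For a next step of this class computed alike, add the class's median to its barrier at M06-2X/def2-TZVP and allow 0.6 kcal/mol either way for the barrier at ωB97M-V/def2-TZVP: of the steps counted, eight of ten or more bear that out. If nothing is added, this step's barrier at M06-2X/def2-TZVP is 3.0 kcal/mol off the one at ωB97M-V/def2-TZVP; once the median is added the distance is 0.6 kcal/mol (the sum: 11.8 kcal/mol): within the allowance. This step does not belong to the 80 steps counted.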